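`Cc1ccc(/[C:8](=[CH:7]/[CH-:10][N+:2]#[C:3]C)[CH3:5])cc1`

The drawing places a para-methylphenyl ring and the methyl carbon C5 on C8, and C8 is joined by a double bond to C7. C7 is bonded to C10, which bears the formal negative charge, and C10 is bonded to N2, which bears the formal positive charge. N2 is triply bonded to C3, and C3 carries a methyl group of its own. The reaction as drawn is `Cc1ccc(/[C:8](=[CH:7]/[CH-:10][N+:2]#[C:3]C)[CH3:5])cc1>>Cc1ccc([C:8](/[CH:7]=[CH:10]\[N:2]=[CH:3]\C)=[CH2:5])cc1`.

Hydrogen H5 leaves C5 and arrives on C3: H5-C3 forms and H5-C5 breaks. In the same step C5-C8 rises to a double bond, C8-C7 drops to a single bond, C7-C10 rises to a double bond and N2-C3 drops from a triple to a double bond. The product carries no formal charges. As drawn, from left to right, this step is a [1,6] shift of hydrogen from a methyl group, cis to the dipole on the far carbon of the vinyl group, to the nitrile carbon of a C-vinyl nitrile ylide, giving a 2-azatriene.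

How high is the saddle point between these two structures, and does that height stay put when the kind of energy changes? From which starting point is it counted?

Here the level is ωB97M-V/def2-TZVP//B3LYP-D3(BJ)/def2-SVP in the gas phase, energies are told in electronic energy and a barrier is measured from the reactant at its lowest located minimum, save where something else is named. On that footing the step has a barrier that comes to 13.9 kcal/mol in electronic energy above the reactant at its lowest located minimum at ωB97M-V/def2-TZVP//B3LYP-D3(BJ)/def2-SVP in the gas phase.

Zero-point energy comes next, and the step then shows a barrier that comes to 11.7 kcal/mol in electronic energy with zero-point energy above the reactant at its lowest located minimum at ωB97M-V/def2-TZVP//B3LYP-D3(BJ)/def2-SVP in the gas phase. Beside that value, going from electronic energy to electronic energy with zero-point energy at B3LYP-D3(BJ)/def2-SVP in the gas phase lowers the barrier, counted from the reactant at its lowest located minimum, by 2.2 kcal/mol.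

The enthalpy of activation is the difference in enthalpy between the transition state and the reactant, the heat taken up in reaching the saddle point at constant pressure. In enthalpy, the step shows a barrier that comes to 10.8 kcal/mol in enthalpy above the reactant at its lowest located minimum at ωB97M-V/def2-TZVP//B3LYP-D3(BJ)/def2-SVP in the gas phase. Beside that value, going from electronic energy to enthalpy at B3LYP-D3(BJ)/def2-SVP in the gas phase lowers the barrier, counted from the reactant at its lowest located minimum, by 3.1 kcal/mol.

Free energy is the next kind. Under the harmonic treatment the calculation arrives at a barrier that comes to 13.9 kcal/mol in free energy (harmonic, 1 atm) above the reactant at its lowest located minimum at ωB97M-V/def2-TZVP//B3LYP-D3(BJ)/def2-SVP in the gas phase. For the same comparison, going from electronic energy to free energy (harmonic, 1 atm) at B3LYP-D3(BJ)/def2-SVP in the gas phase moves the barrier, counted from the reactant at its lowest located minimum, by 0.0 kcal/mol: the two values count as about the same. A change of standard state brings a barrier that comes to 13.9 kcal/mol in free energy (harmonic, 1 M) above the reactant at its lowest located minimum at ωB97M-V/def2-TZVP//B3LYP-D3(BJ)/def2-SVP in the gas phase.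

The treatment of the low modes is the next choice, and with it the step has a barrier that comes to 13.2 kcal/mol in free energy (low modes after Grimme, 1 atm) above the reactant at its lowest located minimum at ωB97M-V/def2-TZVP//B3LYP-D3(BJ)/def2-SVP in the gas phase. For this comparison, going from electronic energy to free energy (low modes after Grimme, 1 atm) at B3LYP-D3(BJ)/def2-SVP in the gas phase moves the barrier, counted from the reactant at its lowest located minimum, by 0.7 kcal/mol: the two values count as about the same. The change of standard state then brings a barrier that comes to 13.2 kcal/mol in free energy (low modes after Grimme, 1 M) above the reactant at its lowest located minimum at ωB97M-V/def2-TZVP//B3LYP-D3(BJ)/def2-SVP in the gas phase.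

The count has so far begun at the reactant at its lowest located minimum. The minimum at the reactant end of the path is a starting point of its own. From there the step has a barrier that comes to 11.9 kcal/mol in electronic energy above the minimum at the reactant end of the path at ωB97M-V/def2-TZVP//B3LYP-D3(BJ)/def2-SVP in the gas phase.

Where does the step lead? The step has a reaction energy of -17.1 kcal/mol in electronic energy between the minima at the two ends of the path at B3LYP-D3(BJ)/def2-SVP in the gas phase. The path shows a reaction energy of -24.5 kcal/mol in electronic energy between the minima at the two ends of the path at ωB97M-V/def2-TZVP//B3LYP-D3(BJ)/def2-SVP in the gas phase.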